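In the reaction `C=C[C:4]#[N+:7][O-:2].CO[C@H](C)[CH:8]=[O:1]>>C=C[C:4]1=[N:7][O:2][C@H:8]([C@@H](C)OC)[O:1]1`, a vinyl group sits on C4, and a carbon bearing a methoxy group and a methyl group sits next to C8. As drawn, from left to right, this step is a 1,3-dipolar cycloaddition of a nitrile oxide to a carbonyl group. The nitrile oxide `C=C[C:4]#[N+:7][O-:2]` links C4 by a triple bond to N7, which carries the formal positive charge, and N7 is bonded to O2, which carries the formal negative charge. The aldehyde `CO[C@H](C)[CH:8]=[O:1]` has one hydrogen on C8 and a double bond from C8 to O1, and the carbon beside C8 is a stereocentre. Two bonds form between the molecules: C4-O1 and O2-C8. C4-N7 drops to a double bond, and O1-C8 drops to a single bond. The product `C=C[C:4]1=[N:7][O:2][C@H:8]([C@@H](C)OC)[O:1]1` holds a new five-membered ring, and N7 and O2 carry no formal charge in it. C8 is now a stereocentre bearing O1, O2, one hydrogen and the side chain, while C4 bears O1, the vinyl group and the double bond to N7. One level throughout, B3LYP-D3(BJ)/def2-SVP, gas phase, geometries and harmonic frequencies included; in this class two molecules meet at the saddle point; each barrier is taken from the separated molecules. The energy that vibrations keep at absolute zero, the zero-point energy, differs between starting point and saddle point: that difference is added to the electronic barrier. In electronic energy the barrier is 7.2 kcal/mol, with zero-point energy 8.5 kcal/mol: this step's correction comes to +1.3 kcal/mol. In the 69 steps counted for this class the median correction is +1.0 kcal/mol, four in five from +0.7 kcal/mol to +1.7 kcal/mol; this step's correction lies inside that range. On a further step of the class add 1.0 kcal/mol to the electronic barrier and keep a margin of 0.7 kcal/mol: that held in at least four of five counted steps. This step's own sum, 8.2 kcal/mol, misses the computed 8.5 kcal/mol by 0.3 kcal/mol: inside the margin.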